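Start with the two molecules as drawn. The small partner, `[CH2:6]=[NH:3]`, is a bare imine: N3 carries one hydrogen, C6 carries two, and a double bond joins them. The other partner, `[H]/N=[C:7](\NO)[C:8](C)=O`, has two functional carbons side by side. C7 is an amidine-type carbon, doubly bonded to an imino nitrogen and singly bonded to a nitrogen that bears a hydroxyl group. C8 is the carbonyl carbon of an acetyl group, with a methyl on its other side.

In the product `[H]/N=[C:7](/[CH2:6][NH:3][C:8](C)=O)NO` the imine unit has been slipped in between these two carbons. C6-C7 forms and N3-C8 forms, while C8-C7 breaks, and C6-N3 drops to a single bond. The acetyl group ends up on nitrogen as an amide, and C6 becomes a methylene link between N3 and C7. At the saddle point the reacting atoms N3, C6, C7 and C8 form a ring of four atoms.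

Every structure along this step, the saddle point and the minima on both sides, was optimised at B3LYP-D3(BJ)/def2-SVP, and the other levels are single points on those structures. How high is the climb to that four-atom ring, and how does the number read from one level to the next?

A word on bookkeeping comes before any energy: barriers are counted from the separated molecules; unless something else is named they are given in electronic energy, in the gas phase, at B3LYP-D3(BJ)/def2-SVP. For this insertion the calculation finds a barrier in electronic energy above the separated molecules at B3LYP-D3(BJ)/def2-SVP in the gas phase that comes to 54.8 kcal/mol. Leaving the dispersion term out of the energy gives a barrier in electronic energy above the separated molecules at B3LYP/def2-SVP//B3LYP-D3(BJ)/def2-SVP in the gas phase that comes to 60.6 kcal/mol. Put as a difference, at B3LYP-D3(BJ)/def2-SVP, in electronic energy, the D3(BJ) dispersion term lowers the barrier, counted from the separated molecules, by 5.8 kcal/mol.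

Next come the two levels with the triple-zeta basis set. One of them yields a barrier in electronic energy above the separated molecules at M06-2X/def2-TZVP//B3LYP-D3(BJ)/def2-SVP in the gas phase that comes to 59.6 kcal/mol. Against the geometry's own level, going from B3LYP-D3(BJ)/def2-SVP to M06-2X/def2-TZVP//B3LYP-D3(BJ)/def2-SVP, in electronic energy in the gas phase, raises the barrier, counted from the separated molecules, by 4.8 kcal/mol. The remaining level returns a barrier in electronic energy above the separated molecules at ωB97M-V/def2-TZVP//B3LYP-D3(BJ)/def2-SVP in the gas phase that comes to 60.3 kcal/mol. For this one, going from B3LYP-D3(BJ)/def2-SVP to ωB97M-V/def2-TZVP//B3LYP-D3(BJ)/def2-SVP, in electronic energy in the gas phase, raises the barrier, counted from the separated molecules, by 5.5 kcal/mol.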